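Which bonds have to be made and broken in `C[S@:7](=[O:8])[C:4](C)(CC1OCCO1)[CH3:1]>>C[S:7][OH:8].C[C:4](CC1OCCO1)=[CH2:1]`?

H1-O8 is the new bond on the product side, and H1-C1 and C4-S7 are gone from it. As drawn, from left to right, this step is a sulfoxide syn elimination. On the left stands one molecule, `C[S@:7](=[O:8])[C:4](C)([CH3:1])CC1OCCO1`, and on the right stand two, `C[S:7][OH:8]` and `[CH2:1]=[C:4](C)CC1OCCO1`. In the reactant, S7 carries a methyl group, O8 and C4, and it is drawn as a stereocentre. C4 carries four groups: S7, the methyl group that contains C1 and H1, a second methyl group, and a methylene group that links it to a five-membered ring. That ring holds two oxygen atoms, both bonded to the ring carbon that bears the methylene group. H1 passes from C1 to O8. The sulfur-oxygen link, drawn double on the left, is drawn single on the right. In the sulfur product, methanesulfenic acid, S7 bears a methyl group and O8, and O8 bears the former H1. The other product is an alkene: C1-C4 rises to a double bond, C1 is a terminal methylene carbon, and C4 bears a methyl group and the methylene group that leads to the ring.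

Both levels are run on one set of geometries, from B3LYP-D3(BJ)/def2-SVP; the energies are electronic, in the gas phase; reaction energies are differences between the separate, relaxed molecules of the two sides. At M06-2X/def2-TZVP this step's reaction energy is 16.6 kcal/mol; at ωB97M-V/def2-TZVP it is 18.5 kcal/mol; the shift is +1.9 kcal/mol. In this class, with 121 steps counted, the same change of level shifts the reaction energy by +1.9 kcal/mol in the median, by +1.5 kcal/mol to +2.4 kcal/mol in eight of ten; this step, not one of those counted, lies inside that span. With a further step of this class in hand, the reaction energy at ωB97M-V/def2-TZVP is estimated as the one at M06-2X/def2-TZVP plus 1.9 kcal/mol, allowing 0.5 kcal/mol (how far that span reaches from its median); it is the shift's spread that the margin measures: how near either level comes to the true value is another matter. Worked on this step, 16.6 kcal/mol plus 1.9 kcal/mol makes 18.5 kcal/mol: the value at ωB97M-V/def2-TZVP, to the tenth; if the 1.9 kcal/mol is left out, the gap comes to 1.9 kcal/mol.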